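Notes on this step, structures at the start. In `C[N-:2][N+:1]#[C:9]C(F)(F)F`, N2 carries a methyl group and the formal negative charge, N1 next to it carries the formal positive charge, and C9 carries a trifluoromethyl group and is triple-bonded to N1. In `Fc1c(F)c(F)c([C:7]#[CH:5])c(F)c1F`, C7 carries a pentafluorophenyl ring and is triple-bonded to C5, the end carbon, which carries one hydrogen. The whole step as drawn: `C[N-:2][N+:1]#[C:9]C(F)(F)F.Fc1c(F)c(F)c([C:7]#[CH:5])c(F)c1F>>C[n:2]1[n:1][c:9](C(F)(F)F)[c:7](-c2c(F)c(F)c(F)c(F)c2F)[cH:5]1`.

The step drawn here, read from left to right, is a 1,3-dipolar cycloaddition of a nitrile imine to an alkyne.

The nitrile imine brings a chain of three atoms, N2, N1 and C9, and the alkyne brings two, C7 and C5. Two bonds form: C9-C7 and N2-C5. The carbon with the trifluoromethyl group joins the carbon with the pentafluorophenyl ring, and the nitrogen with the methyl group joins the carbon with the hydrogen. C9-N1, triple in the nitrile imine, drops to a double bond. C7-C5, triple in the alkyne, drops to a double bond too. At the saddle point the reacting atoms N2, N1, C9, C7 and C5 form a ring of five atoms.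

The product has a new ring, drawn neutral, with the formal charges on N1 and N2 gone, and N2 now bears three groups: the methyl group, N1 and C5.

One level throughout, B3LYP-D3(BJ)/def2-SVP, gas phase, geometries and harmonic frequencies included; in this class two molecules meet at the saddle point; each barrier is taken from the separated molecules. Vibrations keep half a quantum each even at absolute zero: the zero-point energy; its change on the way to the saddle point goes into the barrier. +0.5 kcal/mol: that is the correction of this step, whose barrier is 2.7 kcal/mol in electronic energy and 3.2 kcal/mol with zero-point energy. 155 steps of the class are counted: their median correction is +0.7 kcal/mol, and four of five run from +0.4 kcal/mol to +1.1 kcal/mol; this step's correction lies inside that range. To estimate a further step of this class, add 0.7 kcal/mol to its electronic barrier and expect to be within 0.4 kcal/mol, as for at least four in five counted steps. Applied here the rule yields 3.4 kcal/mol, the calculation 3.2 kcal/mol; that leaves 0.2 kcal/mol, which is inside the margin.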